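What has to happen to the bonds in `C[C:3](=[O:7])[N-:9][N+:6]#[C:8]c1ccccn1>>C[c:3]1[o:7][c:8](-c2ccccn2)[n:6][n:9]1`?

The step drawn here, read from left to right, is a ring closure of an N-acyl nitrile imine to a 1,3,4-oxadiazole.

Start with C8-O7: this new bond forms between the carbonyl oxygen O7 and the carbon C8 at the other end of the chain. No bond breaks. The drawing changes around the new bond as well. C3-O7, a double bond in the reactant, drops to a single bond. N9-C3, a single bond in the reactant, rises to a double bond. C8-N6 is drawn triple in the reactant and double in the product.

Now look at what sits on these atoms. C3 carries a methyl group and is joined to N9, which bears a formal negative charge. N9 is bonded to N6, which bears a formal positive charge. C8 carries a pyridine ring, attached through the ring carbon next to the pyridine nitrogen. The product has no formal charges, and its new ring has five atoms: C3, O7, C8, N6 and N9.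

Every barrier here is an electronic energy at B3LYP-D3(BJ)/def2-SVP; a barrier is counted from the reactant at its lowest located minimum; no structure was relaxed in a solvent model: each such model acts on the gas-phase geometries as they are.

This step's barrier is 6.4 kcal/mol in the gas phase and 7.6 kcal/mol in a conductor-like polarizable continuum model of acetonitrile; that makes a shift of +1.2 kcal/mol.

Looking at all 134 counted steps of this class, the shift of the barrier has +1.5 kcal/mol as its median and +0.6 kcal/mol to +1.9 kcal/mol as the span of eight in ten; this step belongs to those counted and lies within that span.

When a further step of the class is taken up, the barrier in the gas phase plus 1.5 kcal/mol serves as the estimate of the one in the conductor-like model of acetonitrile, plus or minus 0.9 kcal/mol (so far does the span reach from its median); the margin is on the shift alone, not on how true the continuum model is; at 0.9 kcal/mol the margin is over half of the median's 1.5 kcal/mol: the rule says which way the barrier shifts rather than how far.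

For the step at hand, 6.4 kcal/mol plus 1.5 kcal/mol gives 7.9 kcal/mol; in the conductor-like model of acetonitrile the calculation finds 7.6 kcal/mol, a distance of 0.3 kcal/mol, inside the margin; had nothing been added, 1.2 kcal/mol would lie between the two.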